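`C[C:9](=[S:5])[O:3][c:6]1ccccc1Oc1ccccc1>>C[C:9]([S:5][c:6]1ccccc1Oc1ccccc1)=[O:3]`

`C[C:9](=[S:5])[O:3][c:6]1ccccc1[N+](=O)[O-]>>C[C:9]([S:5][c:6]1ccccc1[N+](=O)[O-])=[O:3]`

Each of the two reactions drawn here, read from left to right, is a 1,3 shift of an aryl group from oxygen to sulfur in O-aryl thiono compounds.

The single change between the two structures is one ring substituent: the phenoxy member carries a phenoxy group where the nitro member carries a nitro group. That group stands on a ring carbon bonded directly to C6, next to a reacting atom; it sits on no atom that gains or loses a bond. In the phenoxy member its oxygen bridges the ring to a second, unsubstituted benzene ring; in the nitro member its nitrogen, formally positive, is bonded to the ring and to two oxygens, one of them formally negative. Apart from this group the two reactants are drawn alike. Each holds a benzene ring whose carbon C6 is bonded to O3, and O3 is bonded to C9, a carbon that also bears a methyl group and a double bond to S5. In both reactions C6-S5 forms and C6-O3 breaks. In the same step, O3-C9 rises to a double bond and C9-S5 drops to a single bond. Each product is a thioester: C9 keeps its methyl group, holds O3 as a carbonyl oxygen and is singly bonded to S5, and S5 is bonded to C6. The changed group stays on the ring carbon beside C6 in both products.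

Every barrier below is computed at B3LYP-D3(BJ)/def2-SVP in the gas phase; no structure is optimised anew for the other kind of energy: geometries and harmonic frequencies are those of B3LYP-D3(BJ)/def2-SVP; at 1.0 kcal/mol or less a gap counts as too close to call; either member's barrier starts from the reactant at its lowest located minimum; for the free energies every molecule counts as an ideal gas at 1 atm and 298.15 K. The barriers in electronic energy are 41.9 kcal/mol for the phenoxy member and 36.5 kcal/mol for the nitro member; between the two lies a gap of 5.4 kcal/mol, the nitro member being the lower. In free energy, the phenoxy member has a barrier of 40.4 kcal/mol and the nitro member one of 35.8 kcal/mol: the two lie 4.6 kcal/mol apart, and the nitro member has the lower barrier. Going from electronic energy to free energy, the barrier of the phenoxy member moves by -1.5 kcal/mol, that of the nitro member by -0.7 kcal/mol; the gap, the nitro member's barrier less the phenoxy member's, goes from -5.4 kcal/mol to -4.6 kcal/mol: a move of 0.8 kcal/mol. Across 43 counted pairs of 48 reactions in this class, by size, the median move is 1.2 kcal/mol for a barrier and 0.3 kcal/mol for a gap, and eight gaps of ten move by 0.5 kcal/mol or less; the order that is called in electronic energy, in 13 pairs, stands in free energy in 12, is turned round in none and is too close to call in 1; the count takes in this pair too. With a further pair of the class in view, take the gap in electronic energy as the estimate of the gap in free energy, usually to within 0.5 kcal/mol; against a gap's 0.3 kcal/mol, a barrier's own median move is 1.2 kcal/mol: twice as much or more; these numbers leave aside how near the harmonic treatment comes to the truth. The gap of this pair moves by 0.8 kcal/mol, which lies beyond the 0.5 kcal/mol that covers eight cases of ten; the nitro member has the lower barrier in electronic energy and in free energy alike: the order holds.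

How often such an estimate holds was counted on some computed cases of the class; for further cases it may hold less often.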